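Look at the two partners with me. Here is the reaction: `[CH:1]#[N+:9][NH-:7].c1coc([C:4]#[CH:2])c1>>c1coc(-[c:4]2[cH:1][n:9][nH:7][cH:2]2)c1`. In the first partner, C1 and N7 are the two ends of a three-atom chain with N9 in the middle, and each end carries one hydrogen. In the second, C4 bears the furan ring and C2 bears a hydrogen. The furan ring is the one group beside the reacting atoms. The step drawn here, read from left to right, is a 1,3-dipolar cycloaddition of a nitrile imine to an alkyne. Two bonds form, C1-C4 and N7-C2, and a five-membered ring closes.

How high is the barrier on the way there? Which kind of energy do you count, and from what starting point? Begin with the convention: what follows is electronic energy at ωB97M-V/def2-TZVP on geometries from B3LYP-D3(BJ)/def2-SVP in the gas phase, with each barrier counted from the separated molecules, wherever nothing else is named. On that footing the calculation gives a 7.5 kcal/mol barrier at ωB97M-V/def2-TZVP//B3LYP-D3(BJ)/def2-SVP in the gas phase, in electronic energy, above the separated molecules. Bring in the vibrations and you arrive at an 8.6 kcal/mol barrier at ωB97M-V/def2-TZVP//B3LYP-D3(BJ)/def2-SVP in the gas phase, in electronic energy with zero-point energy, above the separated molecules. Take the next kind of energy, and you have an 8.1 kcal/mol barrier at ωB97M-V/def2-TZVP//B3LYP-D3(BJ)/def2-SVP in the gas phase, in enthalpy, above the separated molecules. What about free energy? The saddle point stands at a 19.6 kcal/mol barrier at ωB97M-V/def2-TZVP//B3LYP-D3(BJ)/def2-SVP in the gas phase, in free energy (harmonic, 1 atm), above the separated molecules.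

Now the soft vibrations. The treatment of low modes after Grimme gives each vibration an entropy between that of a harmonic oscillator and that of a free rotor, closer to the rotor the softer the vibration, while zero-point energy and enthalpy stay harmonic. With it you find a 20.2 kcal/mol barrier at ωB97M-V/def2-TZVP//B3LYP-D3(BJ)/def2-SVP in the gas phase, in free energy (low modes after Grimme, 1 atm), above the separated molecules. And the standard state? The calculation has a 17.7 kcal/mol barrier at ωB97M-V/def2-TZVP//B3LYP-D3(BJ)/def2-SVP in the gas phase, in free energy (harmonic, 1 M), above the separated molecules, beside an 18.3 kcal/mol barrier at ωB97M-V/def2-TZVP//B3LYP-D3(BJ)/def2-SVP in the gas phase, in free energy (low modes after Grimme, 1 M), above the separated molecules.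

From where do you count? Every barrier so far began at the separated molecules. The two partners also form a complex, and from that minimum you read an 11.8 kcal/mol barrier at ωB97M-V/def2-TZVP//B3LYP-D3(BJ)/def2-SVP in the gas phase, in electronic energy, above the complex of the two partners. The same saddle point then shows a 13.9 kcal/mol barrier at ωB97M-V/def2-TZVP//B3LYP-D3(BJ)/def2-SVP in the gas phase, in free energy (harmonic, 1 atm), above the complex of the two partners.

How far apart do the two starting points lie? Counted from the complex of the two partners the barrier in electronic energy at B3LYP-D3(BJ)/def2-SVP in the gas phase is 6.3 kcal/mol higher than counted from the separated molecules. Keep basis-set superposition in mind: with a double-zeta basis, partners that sit close use each other's basis functions, so the complex and the saddle point both come out a few kcal/mol too low relative to the separated molecules.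

Where does the step lead? The path ends with a -108.0 kcal/mol reaction energy at ωB97M-V/def2-TZVP//B3LYP-D3(BJ)/def2-SVP in the gas phase, in electronic energy, between the minima at the two ends of the path. The calculation also finds a -104.5 kcal/mol reaction energy at B3LYP-D3(BJ)/def2-SVP in the gas phase, in electronic energy, between the minima at the two ends of the path.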